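The reactant `C[N:5]([NH2:8])[C:4](C)(N)[NH2:9]` carries, on the carbon C4, a methyl group, two amino groups and the hydrazine nitrogen N5. N5 bears a methyl group of its own and the terminal nitrogen N8, which holds H8. One of the two amino nitrogens on C4 is N9, and it holds H9. Counting round from H9 through N9, C4, N5 and N8 to H8 gives six atoms, so a ring of six reacting atoms can close once the two hydrogens meet. The labelled reaction is `C[N:5]([NH2:8])[C:4](C)(N)[NH2:9]>>[H]/[N:9]=[C:4](\C)N.[H]/[N:8]=[N:5]\C.[H][H]`. As drawn, N9-H9 breaks, N8-H8 breaks, C4-N5 breaks and H8-H9 forms. The fragments left are `[H]/N=C(\C)N`, `[H]/N=N\C` and `[H][H]`.

What would one expect from these structures alone? The forecaster reasoned that the lone pairs of N9 and of the second amino group would support C4 while the bond to N5 stretches. It thought that a hydrogen on a hydrazine nitrogen would be comparatively weakly held, and that its loss would be helped by the developing double bond between the two nitrogens. The forecaster expected N8-H8 to give way before H8-H9 closes, with the closure completed only as H9 leaves N9. The forecaster argued that the barrier should reflect the cost of breaking three bonds in one event. Heavy-atom cleavage and hydrogen motion were expected to share a single passage, so the forecaster pictured one saddle lying midway between the two ends.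

Two conventions are needed for the path itself: by bond order is meant the Wiberg bond order in the IAO basis, and barriers are counted from the minimum at the reactant end of the path; unless something else is named they are given in electronic energy, in the gas phase, at B3LYP-D3(BJ)/def2-SVP.

On the number of stages, the blind forecast that the path would run in one stage holds: the path runs in one stage. The point to inspect is the top of the profile, where the ring of six atoms can be judged by the four bonds as drawn. In the calculation, 68% into the stretch of the path in which the bonds change, the electronic energy at B3LYP-D3(BJ)/def2-SVP in the gas phase stands at 62.6 kcal/mol above the minimum at the reactant end of the path; H8-H9 is 1.10 Å long (bond order 0.34), N9-H9 is 1.20 Å long (0.55), C4-N5 is 2.38 Å long (0.16), N8-H8 is 1.62 Å long (0.34). As to where that saddle stands between the two ends, the blind forecast that the transition state would be central holds: judged by how far the bond changes have come, the transition state is central.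

Which of the four bonds moves ahead of the others? For the heavy-atom bond and the new bond between the hydrogens the calculation is definite: along the path H8-H9 lags behind C4-N5. The same holds against the amino hydrogen: along the path N9-H9 lags behind C4-N5. On the sequence among the hydrogens: the blind forecast that N8-H8 would change before H8-H9 along the path has the numbers leaning in its favour: they put N8-H8 ahead, though not by enough on every measure for a firm call.

How high is the climb? The path gives a barrier of 62.6 kcal/mol in electronic energy above the minimum at the reactant end of the path at B3LYP-D3(BJ)/def2-SVP in the gas phase. A single-point energy on the same geometries gives a barrier of 74.9 kcal/mol in electronic energy above the minimum at the reactant end of the path at ωB97M-V/def2-TZVP//B3LYP-D3(BJ)/def2-SVP in the gas phase. Against the path's own value, the blind forecast of 40.0 kcal/mol for the barrier in electronic energy above the minimum at the reactant end of the path at B3LYP-D3(BJ)/def2-SVP in the gas phase came out 22.6 kcal/mol too low.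

Beyond the saddle, the thing to look at is the separation of the three fragments and what remains of the old bonds to H9 and H8. Near the product end, 98% into the stretch of the path in which the bonds change, the electronic energy at B3LYP-D3(BJ)/def2-SVP in the gas phase stands at 43.4 kcal/mol above the minimum at the reactant end of the path; H8-H9 is 0.80 Å long (bond order 0.88), N9-H9 is 1.83 Å long (0.10), C4-N5 is 2.48 Å long (0.03), N8-H8 is 2.29 Å long (0.02).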